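`N#Cc1cccc([C:5]2=[CH:3][CH2:2][CH2:7]2)c1>>N#Cc1cccc([C:5]([CH:3]=[CH2:2])=[CH2:7])c1`

`N#CC[C:5]1=[CH:3][CH2:2][CH2:7]1>>N#CC[C:5]([CH:3]=[CH2:2])=[CH2:7]`

Taken from left to right as drawn, each of the two reactions is an electrocyclic ring opening of a cyclobutene.

Common to the 3-cyanophenyl member and the cyanomethyl member is the left-hand ring: four carbons, one ring double bond, and one substituent on a carbon of that double bond. The labels fall alike in both. C5 is the substituted alkene carbon and C3 its alkene partner, while C2 and C7 are the ring methylene carbons, C2 bonded to C3 and C7 bonded to C5. Each right-hand side is open, with no ring among these atoms, and C2 and C7 are terminal methylene ends. The bond changes are shared by both members: C2-C7 is lost, C2-C3 and C5-C7 each rise to a double bond, and C3-C5 drops to a single bond. The one group that is changed stands on C5 on both sides of each reaction, and therefore on an atom whose bonds change. In the 3-cyanophenyl member, C5 carries a benzene ring through one of its ring carbons, and the cyano group stands meta to that attachment, further off. In the cyanomethyl member, C5 carries a methylene carbon, and the cyano group is bonded to that methylene carbon, next to the atom attached to C5.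

Structures are not part of the comparison: reactants and products are those optimised at B3LYP-D3(BJ)/def2-SVP for both levels; only the level changes; the reaction energies stay electronic and in the gas phase; which member has the lower, that is the more negative, reaction energy is said only for differences above 1.0 kcal/mol; for both members the reaction energy is taken between the reactant and the product, each at its lowest located minimum, right-hand side less left-hand side.

At B3LYP-D3(BJ)/def2-SVP, -5.9 kcal/mol is computed as the reaction energy of the 3-cyanophenyl member, -10.3 kcal/mol as that of the cyanomethyl member: a difference of 4.4 kcal/mol, and the cyanomethyl member lies lower.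

The reaction energies at ωB97M-V/def2-TZVP are -4.8 kcal/mol (the 3-cyanophenyl member) and -8.1 kcal/mol (the cyanomethyl member), so that the cyanomethyl member lies 3.3 kcal/mol lower.

The difference, the cyanomethyl member's reaction energy less the 3-cyanophenyl member's, is what a formal exchange would cost or give: the cyanomethyl member's reaction forwards together with the 3-cyanophenyl member's backwards.

The step from B3LYP-D3(BJ)/def2-SVP to ωB97M-V/def2-TZVP changes the reaction energy of the 3-cyanophenyl member by +1.1 kcal/mol and that of the cyanomethyl member by +2.2 kcal/mol; the difference was -4.4 kcal/mol and becomes -3.3 kcal/mol: a change of 1.1 kcal/mol.

The count for this class covers 177 pairs built from 120 reactions: a reaction energy shifts by 3.1 kcal/mol in the median, a difference by 0.7 kcal/mol (sizes only); eight in ten differences change by 1.6 kcal/mol at most; ranking is possible at B3LYP-D3(BJ)/def2-SVP for 114 pairs: at ωB97M-V/def2-TZVP the ranking comes out the same in 95, opposite in none, too close to call in 19; this pair is one of the pairs counted for the class.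

Looking ahead to the next pair of this class, no correction is applied: the difference at B3LYP-D3(BJ)/def2-SVP is taken over at ωB97M-V/def2-TZVP, and eight times out of ten that misses by 1.6 kcal/mol or less; in 95 of the 114 ranked pairs the lower member stays the same; single reaction energies are shifted at least twice as much, 3.1 kcal/mol against 0.7 kcal/mol in the median; what is measured is the change of level, not the error of either level.

The rule, applied to this pair, misses by 1.1 kcal/mol, within the 1.6 kcal/mol allowed; the ranking is the same both times: the cyanomethyl member lies lower at B3LYP-D3(BJ)/def2-SVP and at ωB97M-V/def2-TZVP.

How often such an estimate holds was counted on some computed cases of the class; for further cases it may hold less often.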